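Two computed reactions are set side by side in this case: the first reaction, `[H]/[N:9]=[C:10](/ON)[C:4](C=C)=[O:1].[H][H]>>C=C/[C:4]([OH:1])=[C:10](\ON)[NH2:9]`, and the second reaction, `C[C:12](C)=[NH:8].N[CH:13]=[CH2:6]>>C[C:12]1(C)[NH:8][CH:13](N)[CH2:6]1`. Each drawing deserves a reading atom by atom before any comparison is made.

The first reaction takes the opening look. Its reactants are `[H]/[N:9]=[C:10](/ON)[C:4](C=C)=[O:1]` and `[H][H]`. The organic reactant is an open chain, and at its centre stand two neighbouring carbons, C4 and C10. C4 is a ketone carbon: it holds the carbonyl oxygen O1 and a vinyl group. C10 holds a double bond to N9, which bears one hydrogen, and a single bond to an oxygen that leads on to a terminal amino group. The other reactant is hydrogen itself, its atoms named Ha and Hb. The drawing takes those atoms apart and places them at the two ends of the heavy-atom chain that runs O1, C4, C10, N9. Ha-Hb breaks, O1-Ha forms and N9-Hb forms. Inside the chain the double bonds move: C4-O1 drops to a single bond, C10-N9 drops to a single bond and C10-C4 rises to a double bond. The vinyl group and the link from oxygen to the terminal amino group stand in the product as they stood in the reactant. What is there at the end is `C=C/[C:4]([OH:1])=[C:10](\ON)[NH2:9]`: C4 now bears a hydroxy group, C10 bears an amino group beside its oxygen substituent, and the carbonyl group of the start is gone. At the transition state the reacting atoms form a ring of six atoms, made up of Hb, Ha, O1, C4, C10 and N9.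

Each barrier is counted from the separated molecules; all stand at ωB97M-V/def2-TZVP on geometries from B3LYP-D3(BJ)/def2-SVP in the gas phase. A frequency calculation at B3LYP-D3(BJ)/def2-SVP gives the zero-point and thermal terms; the temperature is 298.15 K. The first reaction's barrier in kcal/mol: electronic energy 55.6; with zero-point energy 58.0; enthalpy 55.9; free energy (harmonic, 1 atm) 65.9; free energy (low modes after Grimme, 1 M) 63.6.

The second reaction is built from other materials. It starts from `C[C:12](C)=[NH:8]` and `N[CH:13]=[CH2:6]`, and neither reactant holds a ring. In the former, C12 carries two methyl groups and a double bond to N8, which bears one hydrogen. In the latter, C13 carries an amino group and a double bond to the methylene end C6. C12-C6 forms and N8-C13 forms. C13-C6 drops to a single bond and C12-N8 drops to a single bond. The hydrogen on N8 stays on N8, and the drawing shows no bond to hydrogen among those that change. The product is `C[C:12]1(C)[NH:8][CH:13](N)[CH2:6]1`, which holds a ring of four atoms: N8 lies between C12 and C13, and C6 lies between the same two carbons on the other side. C12 still bears its two methyl groups and C13 still bears its amino group. At the transition state the reacting atoms form a ring of four atoms.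

The second reaction's barrier in kcal/mol: electronic energy 52.3; with zero-point energy 53.3; enthalpy 52.3; free energy (harmonic, 1 atm) 66.1; free energy (low modes after Grimme, 1 M) 64.3. From 1 atm to 1 M both free-energy barriers fall by 1.9 kcal/mol at 298.15 K (RT ln 24.46): in each reaction two molecules become one saddle point. What is left of the last step once the standard state is set aside, -0.4 in the first reaction and +0.1 kcal/mol in the second, is the low modes' treatment after Grimme.

Back at the drawings, each reaction begins with a carbon-nitrogen double bond and ends with that pair of atoms joined by a single bond. The reacting atoms close on themselves at each transition state, six of them in the first reaction and four in the second. The product of the first reaction is an open chain with a carbon-carbon double bond beside the vinyl group; the product of the second reaction holds a ring and has lost its carbon-carbon double bond. Oxygen stands at the changing bonds of the first reaction, where the bonds that form end on hydrogen, at nitrogen and at oxygen. The bonds that form in the second reaction run between heavy atoms, carbon to carbon and nitrogen to carbon. Side by side, in the first reaction a hydrogen is among the atoms whose bonds form or break, in the second reaction none is; both start from two molecules and end as one; the two are paired because their electronic barriers lie within 5.0 kcal/mol, their heavy atoms within three, they share no molecule and are not of one class. In electronic energy the first reaction's barrier is the higher by 3.3 kcal/mol; in free energy (low modes after Grimme, 1 M) the two lie within 1.0 kcal/mol of each other: the gap has closed to within that mark. Zero-point energy gives +1.4, the step to enthalpy -1.1, the step to free energy -3.8 and the last step -0.5 kcal/mol to the first reaction's barrier less the second's: in sum -4.0 kcal/mol, from +3.3 kcal/mol in electronic energy to -0.7 kcal/mol in free energy (low modes after Grimme, 1 M); a plus raises the first reaction's barrier against the second's. Of the four steps the step to free energy moves the gap most; in 42 of every 100 pairs of this kind (a hydrogen at the changing bonds in one reaction alone; both from two molecules to one) chosen as this one is, computed alike, in which one step leads at all, the same step leads; the step to free energy and zero-point energy pull against each other. From enthalpy to free energy (harmonic, 1 atm) the second reaction's barrier shifts by +13.8 and the first reaction's by +10.0 kcal/mol; 3.8 kcal/mol lies between the two steps, and the higher one is the second reaction's. Of the first reaction's step of +10.0 kcal/mol from enthalpy to free energy (harmonic, 1 atm), translation gives +8.4, rotation +0.9, the vibrations +0.7 kcal/mol. The second reaction's step from enthalpy to free energy (harmonic, 1 atm), +13.8 kcal/mol, by its parts: +10.6 from translation, +5.4 from rotation, -2.2 kcal/mol from vibrations. The gap between the two steps comes from the motion of whole molecules (translation and rotation), 6.7 kcal/mol; 2.9 kcal/mol of it is taken back by the vibrations; in 82 of 100 pairs of this kind in which this step leads the larger of the two differences comes from the motion of whole molecules. In this pair the two zero-point steps stand the other way round; in 67 of 100 pairs of this kind the zero-point step is the lower where a hydrogen is among the atoms whose bonds form or break; this share is counted over all pairs of the kind, and asks only which zero-point step is the lower.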